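`Br[c:4]1[n:6][n:5][cH:9][n:2][n:11]1.C[C:3]#[CH:8]>>C[C:3]1=[CH:8][C@:4]2(Br)[N:6]=[N:5][C@H:9]1[N:2]=[N:11]2`

`c1ccc(-[c:4]2[n:6][n:5][cH:9][n:2][n:11]2)nc1.C[C:3]#[CH:8]>>C[C:3]1=[CH:8][C@@:4]2(c3ccccn3)[N:6]=[N:5][C@@H:9]1[N:2]=[N:11]2`

The two reactions shown share their class: either one, taken from left to right as drawn, is a Diels-Alder reaction of an azine with an alkyne.

Same in both the bromo member and the 2-pyridyl member: the alkyne, with a methyl group on C3 and a hydrogen on C8, and the six-membered azine ring, running round as C4, N6, N5, C9, N2, N11, with a hydrogen on C9. Left-hand side of each: these two separate molecules. Right-hand side of each: one bicyclic molecule, with C4 and C9 as bridgeheads and three two-atom bridges between them: N6-N5, N2-N11 and C8-C3.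

New on the right: C4-C8 forms and C9-C3 forms, two new bonds. No bond is gone as drawn. C8-C3 is a triple bond on the left and a double bond on the right. In the old ring, C4-N11, C4-N6, N2-C9 and N5-C9 drop to single bonds; N11-N2 and N6-N5 rise to double bonds.

The one group that changes from member to member is on C4: a bromine atom in the bromo member, a 2-pyridyl ring in the 2-pyridyl member, attached through the ring carbon next to its nitrogen. On the left, C4 is the ring carbon between N6 and N11. On the right, C4 is a bridgehead. On each side the group is on an atom whose bonds change; on the right, C8, N6 and N11 are next to that atom, and C9 and C3 are further off.

Neither the kind of energy nor the level changes: each number is an electronic reaction energy at B3LYP-D3(BJ)/def2-SVP; the structures of reactants and products were optimised once, in the gas phase, and both media use them; right-hand side less left-hand side, taken between the separate, relaxed molecules of the two sides: that is either member's reaction energy; two reaction energies within 1.0 kcal/mol of each other are too close to call; otherwise the more negative one is named as the lower.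

In the gas phase the reaction energy of the bromo member is -39.5 kcal/mol and that of the 2-pyridyl member -40.5 kcal/mol, 1.0 kcal/mol from each other: no lower member is named.

The bromo member's reaction energy in a conductor-like polarizable continuum model of acetonitrile amounts to -36.7 kcal/mol, the 2-pyridyl member's to -35.6 kcal/mol; the bromo member's reaction energy is the lower of the two, by 1.1 kcal/mol.

On paper, the 2-pyridyl member's reaction forwards and the bromo member's backwards add up to an exchange, whose energy is the 2-pyridyl member's reaction energy less the bromo member's.

Between the gas phase and the conductor-like model of acetonitrile the shifts in reaction energy are +2.8 kcal/mol for the bromo member, +4.9 kcal/mol for the 2-pyridyl member; that takes the difference from -1.0 kcal/mol to +1.1 kcal/mol: a change of 2.1 kcal/mol.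

For this class the count runs over 100 pairs, which draw on 84 reactions: the median shift of a reaction energy is 3.2 kcal/mol in size, the median change of a difference 0.4 kcal/mol; eight in ten differences change by 0.7 kcal/mol or less; a lower member is named in the gas phase in 82 pairs; in the conductor-like model of acetonitrile that member stays lower in 74, gives way in none, and the call is too close in 8; the pairs counted for the class include this pair.

Looking ahead to the next pair of this class, estimate the difference in the conductor-like model of acetonitrile by the one in the gas phase; eight times out of ten the two lie within 0.7 kcal/mol; the lower member stays the lower in 74 of 82 pairs that can be ranked; one reaction energy alone shifts by 3.2 kcal/mol in the median, at least double the 0.4 kcal/mol of a difference; what is measured is the change of medium, not the error of the continuum model.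

This pair's own difference changes by 2.1 kcal/mol between the two settings, outside the rule's 0.7 kcal/mol; the call is too close in the gas phase; in the conductor-like model of acetonitrile the lower reaction energy belongs to the bromo member.

How often such an estimate holds was counted on some computed cases of the class; for further cases it may hold less often.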